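The forecaster could see the two drawn structures, the list of bonds that change, and what was asked. It could see no energy, no length and no bond order from the calculation.

What do the structures show? The open chain `C[C:4](/[CH:3]=[CH:5]\N)=[CH:8]\N` carries an amino group on C5 and another on C8, and a methyl group on C4. In the product `C[C:4]1=[CH:3][C@@H:5](N)[C@H:8]1N` these four carbons make up a ring of four atoms. C8-C5 forms. No bond is broken. C4-C8 drops to a single bond, C4-C3 rises to a double bond, and C3-C5 drops to a single bond.

How high should the barrier be? The forecaster reasoned that the two ends of the chain would have to turn in the same sense to meet. It reasoned that the cost would come from the conjugation given up and from building so small a ring. The forecaster thought that the amino groups would stabilise the open chain, and that this help would be gone once their carbons are saturated. The forecaster concluded that the closure would run uphill and that the barrier would exceed that of a bare chain of the same kind.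

Where should the transition state lie, and how long should the new bond be there? The forecaster argued that an uphill step would push the transition state toward the product side. It reasoned that the new bond should therefore be shorter than is usual for closures of this type.

What does the geometry look like? According to the calculation, the path runs in one stage. The saddle point has C8-C5 measuring 2.16 Å at the transition state, and the closed ring has C8-C5 measuring 1.59 Å at the product end of the path.

How far have the bonds changed at the saddle point? A word on definitions: the bond orders are of Wiberg's kind, in the IAO basis and the charges are IAO charges, at B3LYP-D3(BJ)/def2-SVP. The calculation gives a bond order of 0.47 for C8-C5 at the transition state, and C8-C5 has covered 49% of the way to its product bond order. Around the ring it gives a bond order of 1.24 for C4-C8, a bond order of 1.56 for C4-C3 and a bond order of 1.27 for C3-C5.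

Does charge build up on the two ends? The calculation gives C8 with a charge of -0.06 e at the reactant end of the path and C5 with a charge of -0.03 e. At the top it gives C8 with a charge of -0.05 e at the transition state and C5 with a charge of -0.05 e.

How high is the climb? On the energies, what follows is electronic energy at ωB97M-V/def2-TZVP on geometries from B3LYP-D3(BJ)/def2-SVP in the gas phase wherever nothing else is named, with each barrier counted from the minimum at the reactant end of the path. By the calculation, the same saddle point gives a barrier in electronic energy above the minimum at the reactant end of the path in the gas phase of 43.5 kcal/mol at B3LYP-D3(BJ)/def2-SVP, 44.8 kcal/mol at M06-2X/def2-TZVP and 43.8 kcal/mol at ωB97M-V/def2-TZVP. The closure comes with a reaction energy of 11.6 kcal/mol in electronic energy between the minima at the two ends of the path at ωB97M-V/def2-TZVP//B3LYP-D3(BJ)/def2-SVP in the gas phase.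

Now the verdicts, item by item. On the barrier: the blind forecast of 43.0 kcal/mol for the barrier in electronic energy above the minimum at the reactant end of the path at ωB97M-V/def2-TZVP//B3LYP-D3(BJ)/def2-SVP in the gas phase came out 0.8 kcal/mol too low, which counts as a hit. On the length of the new bond: the blind forecast of 2.10 Å for C8-C5 at the transition state came out 0.06 Å too short, which counts as a hit. On the position of the transition state: the blind forecast that the transition state would be late does not hold: the transition state is central.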